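I take the forecaster's first look at the structures: `n1c(N[c:5]2[cH:3][c:4](OCC=C(C)C)c(cc2)Cl)ncnc1N.[CH3:7]>>C1=C[C:5](Nc2nc(N)ncn2)[C@H:3]([C:4](=C1Cl)OCC=C(C)C)[CH3:7]`. As drawn, the step is an attack of a small carbon radical at a carbon of a six-membered aromatic ring. I read the drawing before anything else. C3 carries one hydrogen and is bonded to C4 and C5. C4 bears the oxygen of the side chain. C5 bears the nitrogen that links to the second ring. C7 is the carbon of the methyl radical. In the product, C3 is bonded to C7 and to its hydrogen, and C4-C3 and C3-C5 are drawn as single bonds. I commit to that reading and move on.

The forecaster thought that C3 would turn tetrahedral as C3-C7 forms. It reasoned that the ring would give up its benzene-like character and that only the new bond would pay for that loss. The forecaster assumed addition to a plain benzene ring as its baseline. The forecaster expected the alkoxy oxygen and the amino nitrogen to spread the unpaired spin, and that should trim the electronic barrier slightly. The methyl radical was thought to be weakly nucleophilic and the ring electron-rich, so polar help should be small. Joining two separate species into one should add a free-energy cost in lost translational and rotational entropy. The forecaster concluded that these terms would give its barrier. The forecaster pictured an early transition state, with the forming bond staying long.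

Now I turn to the calculation: counting starts at the separated molecules, in gas-phase free energy (298 K and 1 atm, Grimme's treatment of low modes). The origin of both energies and geometries is OrbMol v2, a neural network potential.

I begin with the ring bonds at C3. The reactants show C3-C5 of length 1.39 Å at the reactant end of the path and a C4-C3 distance of 1.39 Å in the path's first minimum. The transition state shows C3-C5 of length 1.41 Å in the transition structure and a C4-C3 distance of 1.41 Å at the saddle. The product shows C3-C5 measuring 1.50 Å in the path's last minimum and a C4-C3 distance of 1.50 Å at the product end of the path.

Next I weigh the two sides against each other. I get a reaction energy of -5.4 kcal/mol between the isolated, relaxed molecules of both sides.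

Now the height of the step. I get a barrier of 17.1 kcal/mol. The blind guess of 17.0 kcal/mol for the barrier lies 0.1 kcal/mol under the calculated value. The path began from a single starting conformer.

Then the forming bond. The product has C3-C7 of length 1.55 Å in the path's last minimum. The transition state has C3-C7 measuring 2.20 Å at the saddle. The forecast of 2.28 Å for C3-C7 is 0.08 Å longer than the calculated value. The potential was built to copy ωB97M-V with def2-TZVPD. To match DFT on like steps, the energy of the separated reactants was raised by four tenths of a kcal/mol.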